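`[N-:7]=[N+:4]=[O:9].C=CCOC(=O)[CH:2]=[CH2:8]`

The ring in which the bonds change has five atoms, N7, N4 and O9 of nitrous oxide and C8 and C2 of allyl acrylate, in the reaction `[N-:7]=[N+:4]=[O:9].C=CCOC(=O)[CH:2]=[CH2:8]>>C=CCOC(=O)[C@H:2]1[N:7]=[N:4][O:9][CH2:8]1`. Nitrous oxide is a chain of three atoms: N4 stands in the middle, with a double bond to N7 at one end and a double bond to O9 at the other, and the drawing puts a negative formal charge on N7 and a positive one on N4. Allyl acrylate is an ester, and its reacting double bond lies between C2 and C8. C8 is a bare methylene end with two hydrogens. C2 carries one hydrogen and the ester carbonyl carbon; the ester oxygen leads on to the allyl group, which has a carbon-carbon double bond of its own at its far end. Two bonds form: O9-C8 forms at the oxygen end of the chain and the methylene end, and N7-C2 forms at the nitrogen end and the ester-bearing carbon. C8-C2 drops to a single bond, and O9-N4 drops to a single bond. The product is a closed ring with no formal charges, in which C8 now bears O9 and C2 now bears N7 beside its ester group and its hydrogen.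

33 reactions that we have computed ourselves make up a card (the numbers of one class's reactions, counted together) of this reaction's class: each is, as drawn, a 1,3-dipolar cycloaddition of nitrous oxide to an alkene; all of them pair nitrous oxide with N-allylmaleimide, or a monosubstituted or 1,1-disubstituted alkene; for each the path counted is the one that bonds the substituted carbon of the alkene to the nitrogen end of the dipole. The setting: electronic energy, ωB97M-V/def2-TZVP//B3LYP-D3(BJ)/def2-SVP, the gas phase; a barrier is measured from the separated molecules. Half of the card's barriers lie under 28.8 kcal/mol, half over it; the middle eight tenths reach from 27.2 kcal/mol to 31.8 kcal/mol. For a member left out, the estimate by the others' median lies 1.6 kcal/mol from its calculated barrier on the mean; it comes within two kcal/mol for 73% of the members. For this reaction, left out of the count, the card says 28.8 kcal/mol. 27.2 kcal/mol is the barrier from this reaction's own calculation. Among the card's barriers this one lies at the lower edge of the span that holds eight of ten, within 0.1 kcal/mol of that end. At 1.6 kcal/mol too high, the estimate's miss is about as large as the card's mean error of 1.6 kcal/mol. At the saddle point, for O9-C8 eight of ten of the card's reactions have 1.97 Å to 2.07 Å, the card estimates 2.02 Å, and the calculation gives 1.98 Å; for N7-C2 eight of ten of the card's reactions have 2.02 Å to 2.07 Å, the card estimates 2.05 Å, and the calculation gives 2.06 Å.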